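Seeing `C/[CH:4]=[N:5]\[C:8](C)=[CH:2]/N>>C[CH:4]1[N:5]=[C:8](C)[CH:2]1N`, the forecaster thought of a four-electron electrocyclic ring closure. The chain as drawn runs from C4 through N5 and C8 to C2, with C4 double bonded to N5 and C8 double bonded to C2. A methyl group stands on C4 and another on C8, and an amino group stands on C2. The product is a four-membered ring. C2-C4 forms, C8-C2 drops to a single bond, C4-N5 drops to a single bond and C8-N5 rises to a double bond.

The forecaster pictured the two ends of the chain curling toward each other until C2 and C4 met. The forecaster reasoned that a thermal closure of this kind should run in a conrotatory fashion, with both terminal carbons twisting in the same sense. The forecaster thought of the step as the reverse of the ring opening of small unsaturated rings, a change expected to run strongly downhill. In the closing direction the step should climb to a product well above the reactant. The forecaster reasoned that the barrier would contain two costs: the intrinsic pericyclic cost and the greater part of the price of building the small ring. The forecaster mistakenly judged that the amino group on C2 would make that carbon electron rich (an enamine nitrogen in fact enriches the far carbon, here C8), and on that premise expected it to give the forming bond some push-pull character, with C4 as the electron-poor partner. A slightly less synchronous closure should then shave a little off the barrier. The methyl groups on C4 and C8 were expected to act mostly as spectators. The forecaster expected no large reduction because the twist would have to push the amino and methyl groups past one another. Since the product should lie above the reactant, the transition state was expected to sit late on the path. The forecaster pictured the terminal carbons as substantially pyramidalised at that point and C2-C4 as already inside van der Waals contact.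

The calculation locates a saddle point between the chain and the ring, with a single imaginary frequency of 612i cm-1, and the path has a single stage. The forming bond is the natural place to begin. The optimised structure has C2-C4 at 2.21 Å at the transition state. The forecast of 2.10 Å for C2-C4 came out 0.11 Å too short, which counts as a hit. The closed ring carries C2-C4 at 1.56 Å at the product end of the path.

By bond order is meant the Wiberg bond order in the IAO basis, by charge the IAO charge, at B3LYP-D3(BJ)/def2-SVP. How far have the changing bonds come at the saddle point? The computed structure carries C2-C4 with a bond order of 0.51 at the transition state beside C8-C2 with a bond order of 1.23. Around N5 it has C8-N5 with a bond order of 1.57 and C4-N5 with a bond order of 1.31. C2-C4 has made 50% of its change in bond order. As for its place on the path, the blind forecast that the transition state would be late does not hold: the transition state is central.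

Energies come next, and here energies are given in electronic energy at ωB97M-V/def2-TZVP//B3LYP-D3(BJ)/def2-SVP in the gas phase, unless something else is named, and a barrier is counted from the minimum at the reactant end of the path. For the closure as a whole the calculation gives a 3.6 kcal/mol reaction energy in electronic energy between the minima at the two ends of the path at ωB97M-V/def2-TZVP//B3LYP-D3(BJ)/def2-SVP in the gas phase. The climb to the saddle point is the remaining question. In the calculation, on the geometries optimised at B3LYP-D3(BJ)/def2-SVP, the saddle point's and those of the minima on both sides, the barrier in electronic energy above the minimum at the reactant end of the path in the gas phase comes to 54.8 kcal/mol at B3LYP-D3(BJ)/def2-SVP, 57.1 kcal/mol at M06-2X/def2-TZVP and 54.7 kcal/mol at ωB97M-V/def2-TZVP. The blind forecast of 38.0 kcal/mol for the barrier in electronic energy above the minimum at the reactant end of the path at ωB97M-V/def2-TZVP//B3LYP-D3(BJ)/def2-SVP in the gas phase came out 16.7 kcal/mol too low.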